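In `C[CH:4]=[CH2:8]`, propene, C4 carries a methyl group and one hydrogen, and the neighbouring C8 is a terminal methylene carbon bearing two hydrogens. In `CC(C)[C:6](N)([OH:9])[CH3:5]`, C6 is a saturated carbon with four substituents and no hydrogen of its own: the methyl carbon C5, the hydroxyl oxygen O9 that bears H9, an amino group and an isopropyl group. This step leads to `C[CH:4]([CH3:8])[CH3:5]` and `CC(C)[C:6](N)=[O:9]`. Steps of two public data sets, computed anew, with the same pattern of forming, breaking and order-changing bonds between the same elements make up its class.

Between the two reactants, H9 passes from O9 to the methylene end C8, and the methyl group C5, with its three hydrogens, passes from C6 to C4. Two bonds form: C8-H9 and C4-C5. Two bonds break: O9-H9 and C6-C5. In the same step, C6-O9 rises to a double bond and C4-C8 drops to a single bond. At the saddle point the reacting atoms H9, O9, C6, C5, C4 and C8 form a ring of six atoms. The amino group and the isopropyl group on C6 and the methyl group on C4 stay on their carbons as drawn, and the hydrogen on C4 stays as well. New in the products are the carbon-oxygen double bond of the amide, whose carbon C6 now bears the amino group and the isopropyl group, and the branch of isobutane, whose central carbon C4 now bears three methyl groups, C8 among them with H9 as its third hydrogen.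

Geometries from B3LYP-D3(BJ)/def2-SVP; on them electronic energies in the gas phase, barriers from the separated molecules. From B3LYP/def2-SVP to B3LYP-D3(BJ)/def2-SVP this step's barrier goes from 81.4 kcal/mol to 74.1 kcal/mol: by -7.3 kcal/mol. The class's own record, 68 steps computed alike: a median move of -6.6 kcal/mol, eight of ten from -8.1 kcal/mol to -5.6 kcal/mol: this step lies inside that span. The barrier at B3LYP/def2-SVP with the class's median added came within 1.5 kcal/mol of the barrier at B3LYP-D3(BJ)/def2-SVP in eight of ten or more of these steps: allow for as much on a next step of the class. This step's own sum, 74.8 kcal/mol, misses its barrier at B3LYP-D3(BJ)/def2-SVP by 0.7 kcal/mol: within the allowance; without the median added the miss is 7.3 kcal/mol; this step is itself among the 68 steps counted.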